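`[CH3:7][OH:9].CC(C)(c1cccc(Cl)c1)[CH:2]=[O:8]`

One position varies in this series: the third substituent on the carbon next to the aldehyde carbon C2, beside two methyl groups. Four groups are tried there: 3-chlorophenyl, ethoxy, 3-fluorophenyl and 2-fluorophenyl. All four members share one reaction, `[CH3:7][OH:9].CC(C)(c1cccc(Cl)c1)[CH:2]=[O:8]>>[CH2:7]=[O:9].CC(C)(c1cccc(Cl)c1)[CH2:2][OH:8]` in the 3-chlorophenyl member. Methanol, `[CH3:7][OH:9]`, hands two hydrogens to the aldehyde and leaves as formaldehyde, `[CH2:7]=[O:9]`. H7 passes from C7 to C2, and H9 passes from O9 to O8. H7-C2 and H9-O8 form, H7-C7 and O9-H9 break, C7-O9 rises to a double bond and C2-O8 drops to a single bond. The labels are the same in all four members. The varying group is bonded to the carbon next to C2, and none of its own bonds stands among those that change.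

As drawn, the members fall into two groups by the atom that joins the varying group to that carbon: a ring carbon in the three aryl members, an ether oxygen in the ethoxy member. Among the aryl members, the 3-chlorophenyl and 3-fluorophenyl members carry their halogen at the same ring position, and the 3-fluorophenyl and 2-fluorophenyl members carry the same halogen at neighbouring ring positions.

How high is the barrier for this exchange of two hydrogens, and how does it change from group to group? Barriers are counted from the separated molecules; unless something else is named they are given in electronic energy, in the gas phase, at ωB97M-V/def2-TZVP//B3LYP-D3(BJ)/def2-SVP. In rising order of the barrier in electronic energy above the separated molecules at ωB97M-V/def2-TZVP//B3LYP-D3(BJ)/def2-SVP in the gas phase: the ethoxy member, 28.8 kcal/mol; the 3-chlorophenyl member, 30.5 kcal/mol, and the 3-fluorophenyl member, 30.6 kcal/mol, and the 2-fluorophenyl member, 30.9 kcal/mol, about the same. The spread comes out as a range of 2.1 kcal/mol between the lowest and the highest value of the barrier in electronic energy above the separated molecules at ωB97M-V/def2-TZVP//B3LYP-D3(BJ)/def2-SVP in the gas phase in the series. Beside it stands a range of 2.5 kcal/mol between the lowest and the highest value of the barrier in electronic energy above the separated molecules at B3LYP-D3(BJ)/def2-SVP in the gas phase in the series.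

Which other quantity changes from member to member along with the barrier? Take the reaction energy first. With an ether oxygen on the carbon next to C2, the calculation arrives at a reaction energy of 2.6 kcal/mol in electronic energy between the separate, relaxed molecules of the two sides at ωB97M-V/def2-TZVP//B3LYP-D3(BJ)/def2-SVP in the gas phase for the ethoxy member. The chlorine-bearing ring comes with a reaction energy of 4.3 kcal/mol in electronic energy between the separate, relaxed molecules of the two sides at ωB97M-V/def2-TZVP//B3LYP-D3(BJ)/def2-SVP in the gas phase for the 3-chlorophenyl member. Its fluorine counterpart at the same ring position has a reaction energy of 4.4 kcal/mol in electronic energy between the separate, relaxed molecules of the two sides at ωB97M-V/def2-TZVP//B3LYP-D3(BJ)/def2-SVP in the gas phase for the 3-fluorophenyl member. Placing that fluorine at the neighbouring ring position gives a reaction energy of 3.3 kcal/mol in electronic energy between the separate, relaxed molecules of the two sides at ωB97M-V/def2-TZVP//B3LYP-D3(BJ)/def2-SVP in the gas phase for the 2-fluorophenyl member.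

The saddle point comes next. The charges are IAO charges and the bond orders are of Wiberg's kind, in the IAO basis, at B3LYP-D3(BJ)/def2-SVP. How far have the four bonds to H9 and H7 come in each member? The optimised structure with the ether oxygen has H7-C2 at 1.33 Å and H9-O8 at 1.19 Å and H7-C7 at 1.35 Å and O9-H9 at 1.20 Å at the transition state of the ethoxy member. With the chlorine-bearing ring the saddle point shows H7-C2 at 1.34 Å and H9-O8 at 1.18 Å and H7-C7 at 1.35 Å and O9-H9 at 1.21 Å at the transition state of the 3-chlorophenyl member. The two fluorine-bearing rings give H7-C2 at 1.34 Å and H9-O8 at 1.17 Å and H7-C7 at 1.35 Å and O9-H9 at 1.21 Å at the transition state of the 3-fluorophenyl member, and H7-C2 at 1.34 Å and H9-O8 at 1.20 Å and H7-C7 at 1.35 Å and O9-H9 at 1.19 Å at the transition state of the 2-fluorophenyl member. H7-C2, H9-O8, H7-C7 and O9-H9 are about equally far along at the transition state of the ethoxy member, and at the transition state of the 3-chlorophenyl member, H7-C2, H9-O8, H7-C7 and O9-H9 are about equally far along. H7-C2, H9-O8, H7-C7 and O9-H9 are about equally far along at the transition state of the 3-fluorophenyl member, and H7-C2, H9-O8, H7-C7 and O9-H9 are about equally far along at the transition state of the 2-fluorophenyl member. In terms of position along the path, the transition state is central in all four members.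

Charge is the remaining quantity, and H7 is the atom to ask about. The calculation finds 0.11 e on H7 at the transition state of the ethoxy member and 0.09 e on H7 at the transition state of the 3-chlorophenyl member. For the fluorine-bearing rings it places 0.09 e on H7 at the transition state of the 3-fluorophenyl member and 0.09 e on H7 at the transition state of the 2-fluorophenyl member.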